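`C[c:6]1[n:5][n:11][cH:7][n:10][n:4]1.C[CH:2]=[CH2:1]>>C[C@:6]12[N:5]=[N:11][C@H:7]([N:10]=[N:4]1)[CH2:1][C@@H:2]2C`

`C[c:6]1[n:5][n:11][cH:7][n:10][n:4]1.[CH2:2]=[CH2:1]>>C[C@@:6]12[N:5]=[N:11][C@@H:7]([N:10]=[N:4]1)[CH2:1][CH2:2]2`

One class holds both reactions shown: taken from left to right as drawn, either one is a Diels-Alder reaction of an azine with an alkene or allene.

One group separates the two reactions: a methyl group in the methyl member, a hydrogen atom in the hydrogen member, at one and the same position. On the left-hand side of both stands the same six-membered azine ring, with C6, N5, N11, C7, N10 and N4 in sequence, a methyl group on C6 and a hydrogen atom on C7. Beside it stands an alkene with its double bond between C1 and C2: propene in the methyl member, ethene in the hydrogen member. On the right-hand side of each stands one bicyclic molecule, in which the bridgeheads C6 and C7 are linked by three two-atom bridges: N5-N11, N4-N10 and C2-C1. Two bonds form in both members, C6-C2 and C7-C1. C2-C1 drops to a single bond. The ring bonds C6-N4, C6-N5, N10-C7 and N11-C7 drop to single bonds, while N4-N10 and N5-N11 rise to double bonds. No bond is broken outright. The changed group sits directly on C2, an atom whose bonds change: on the left-hand side at one end of the double bond, on the right-hand side on the bridge carbon bonded to C6.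

Lower means further towards the negative; at 1.0 kcal/mol or less apart, two reaction energies are too close to call; structures are not part of the comparison: reactants and products are those of B3LYP-D3(BJ)/def2-SVP, and so are the harmonic frequencies; a reaction energy is, for both members, the difference between the separate, relaxed molecules of the two sides, left-hand side subtracted from right-hand side; the level B3LYP-D3(BJ)/def2-SVP and the gas phase are common to the four reaction energies; in the zero-point-corrected energy each molecule's electronic energy is raised by the zero-point energy of its harmonic vibrations.

Taken in electronic energy, the reaction energy is -22.6 kcal/mol in the methyl member's case and -24.9 kcal/mol in the hydrogen member's: the hydrogen member is lower in reaction energy by 2.3 kcal/mol.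

The methyl member's reaction energy in the zero-point-corrected energy amounts to -17.6 kcal/mol, the hydrogen member's to -19.6 kcal/mol; the difference comes to 2.0 kcal/mol, and the lower value belongs to the hydrogen member.

On paper, the hydrogen member's reaction forwards and the methyl member's backwards add up to an exchange, whose energy is the hydrogen member's reaction energy less the methyl member's.

From electronic energy to the zero-point-corrected energy, +5.0 kcal/mol is the shift of the methyl member's reaction energy and +5.3 kcal/mol that of the hydrogen member's; the difference reads -2.3 kcal/mol in electronic energy and -2.0 kcal/mol in the zero-point-corrected energy and so changes by 0.3 kcal/mol.

In this class, where 319 pairs of 277 reactions are counted, by size, reaction energies shift by 4.3 kcal/mol in the median and differences change by 0.3 kcal/mol; eight in ten differences change by no more than 0.6 kcal/mol; of 233 pairs with a lower member in electronic energy, that member is still the lower in the zero-point-corrected energy in 214, the other one in none, and the call is too close in 19; the pairs counted for the class include this pair.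

For one more pair from the class, carry the difference in electronic energy over unchanged; eight times out of ten the difference in the zero-point-corrected energy lies within 0.6 kcal/mol of that; the lower member stays the lower in 214 of 233 pairs that can be ranked; a difference changes by 0.3 kcal/mol in the median, a reaction energy on its own shifts by 4.3 kcal/mol: at least twice as much; what is measured is the change of the kind of energy, not the error of the harmonic treatment.

In this pair the difference changes by 0.3 kcal/mol, within the rule's 0.6 kcal/mol; the ranking is the same both times: the hydrogen member lies lower in electronic energy and in the zero-point-corrected energy.

How often such an estimate holds was counted on some computed cases of the class; for further cases it may hold less often.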